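Start with what the drawing can vouch for, and nothing beyond it. The reaction as drawn is `C[N:8]1[C:9](=[O:2])[C:7](=O)[C:6](Cl)=[C:1]1C1CCCC1>>C/[N:8]=[C:1](\C1CCCC1)[C:6](Cl)=[C:7]=O.[C-:9]#[O+:2]`

In the five-membered ring of the reactant, N8 carries a methyl group and is bonded to C9 and to C1. C9 bears the carbonyl oxygen O2 and is joined to C7, a second carbonyl carbon. C7 is bonded to C6, which carries the chlorine, and C6 is double-bonded to C1, which carries the cyclopentyl ring. As drawn, from left to right, this step is a loss of carbon monoxide from a pyrrole-2,3-dione to an imidoylketene.

What must change to get from left to right? N8-C9 breaks and C9-C7 breaks, so C9 leaves with O2 as carbon monoxide and the five-membered ring containing N8 is gone. No new bond joins atoms that were apart. In the remaining chain, N8-C1 rises to a double bond, C7-C6 rises to a double bond, and C6-C1 drops to a single bond; in the carbon monoxide, C9-O2 rises to a triple bond. N8 keeps its methyl group, C1 its cyclopentyl ring, C6 its chlorine and C7 its oxygen.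

That much is bookkeeping, and a drawing carries no energy. Two things have to be asked of the calculation. How high is the barrier of this step? And how far does that number differ from one level to another?

Any answer rests on a set of structures, so those come next. The saddle point and the minima on both sides were optimised at B3LYP-D3(BJ)/def2-SVP, and each other level is a single point on those geometries. The level is B3LYP-D3(BJ)/def2-SVP in the gas phase, the energies are given in electronic energy and a barrier is counted from the reactant at its lowest located minimum, unless something else is named.

A sceptic asks for the differences before trusting any one value. What happens on going to the level with the smallest name on the page, so to speak, the one built on B3LYP? From B3LYP-D3(BJ)/def2-SVP to B3LYP/6-31G(d)//B3LYP-D3(BJ)/def2-SVP the barrier, counted from the reactant at its lowest located minimum, moves by 1.0 kcal/mol: the two values count as about the same; both barriers are in electronic energy in the gas phase. And with a change to M06-2X? From B3LYP-D3(BJ)/def2-SVP to M06-2X/6-311+G(d,p)//B3LYP-D3(BJ)/def2-SVP the barrier, counted from the reactant at its lowest located minimum, falls by 2.5 kcal/mol; both barriers are in electronic energy in the gas phase. One level remains to be asked about. From B3LYP-D3(BJ)/def2-SVP to M06-2X/def2-TZVP//B3LYP-D3(BJ)/def2-SVP the barrier, counted from the reactant at its lowest located minimum, falls by 2.2 kcal/mol; both barriers are in electronic energy in the gas phase.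

Those are differences between levels. The heights themselves are still open, and they are what a reader has to carry away. One set of structures, the saddle point and the minima on both sides as optimised at B3LYP-D3(BJ)/def2-SVP, gives a barrier in electronic energy above the reactant at its lowest located minimum in the gas phase of 52.7 kcal/mol at B3LYP-D3(BJ)/def2-SVP, 51.7 kcal/mol at B3LYP/6-31G(d), 50.2 kcal/mol at M06-2X/6-311+G(d,p) and 50.5 kcal/mol at M06-2X/def2-TZVP.

The barrier leaves one question open: what energy lies between the two sides of the drawing? At the level of the geometry, the calculation gives a reaction energy of 48.1 kcal/mol at B3LYP-D3(BJ)/def2-SVP in the gas phase, in electronic energy, between the separate, relaxed molecules of the two sides. Next stands a reaction energy of 43.1 kcal/mol at B3LYP/6-31G(d)//B3LYP-D3(BJ)/def2-SVP in the gas phase, in electronic energy, between the separate, relaxed molecules of the two sides. The third value is a reaction energy of 39.7 kcal/mol at M06-2X/6-311+G(d,p)//B3LYP-D3(BJ)/def2-SVP in the gas phase, in electronic energy, between the separate, relaxed molecules of the two sides. The fourth value is a reaction energy of 39.3 kcal/mol at M06-2X/def2-TZVP//B3LYP-D3(BJ)/def2-SVP in the gas phase, in electronic energy, between the separate, relaxed molecules of the two sides.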